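Read as drawn, the reaction `FC(F)(F)c1ccc([C@@H:5]2[CH:3]=[CH:4][CH2:8]2)cc1>>FC(F)(F)c1ccc(/[CH:5]=[CH:3]/[CH:4]=[CH2:8])cc1` places one substituent on its reacting atoms: a benzene ring on C5 that bears a trifluoromethyl group at the para position. Hydrogen fills every other open position at C5, C3, C4 and C8.

The step drawn here, read from left to right, is an electrocyclic ring opening of a cyclobutene.

The reactant, `FC(F)(F)c1ccc([C@@H:5]2[CH:3]=[CH:4][CH2:8]2)cc1`, has a ring of four carbons, running C5, C3, C4, C8. C3 and C4 are the two alkene carbons of that ring, and each bears one hydrogen. C8 is a methylene group, bonded to C4 and C5. C5 is the one stereocentre of the molecule: it bears a hydrogen, the aryl group, C3 and C8. The aryl group thus stands on a saturated ring carbon, with the alkene carbon C3 on one side of that carbon and the methylene carbon C8 on the other. The trifluoromethyl group stands para to the aryl carbon bonded to C5, and neither it nor the benzene ring has a bond that changes.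

One bond breaks: C5-C8. The drawn change forms no bond between atoms that were unbonded in the reactant. Three bonds change order instead: C5-C3 rises to a double bond, C4-C8 rises to a double bond, and C3-C4 drops to a single bond.

The product, `[CH2:8]=[CH:4]/[CH:3]=[CH:5]/c1ccc(C(F)(F)F)cc1`, is an open-chain diene with the new double bonds C5-C3 and C4-C8. C5 now bears the aryl group and one hydrogen, and C8 is a methylene end. The stereocentre at C5 is gone, and the C5-C3 double bond is drawn trans, with the aryl group and C4 on opposite sides.

In this class one molecule passes through the saddle point; level, geometries and harmonic frequencies: B3LYP-D3(BJ)/def2-SVP; an ideal gas, 298.15 K, 1 atm; barriers count from the reactant at its lowest located minimum. From electronic to Gibbs free energy a barrier adds three changes: zero-point energy, thermal enthalpy, and entropy times minus the temperature. The barrier goes from 27.7 kcal/mol in electronic energy to 26.5 kcal/mol in free energy: by -1.2 kcal/mol. Four in five of 208 counted reactions of the class show a correction from -2.5 kcal/mol to -1.3 kcal/mol, median -1.8 kcal/mol; here it lies over that range. Among these reactions a correction of -1.8 kcal/mol brought the electronic barrier to the one in free energy, within a margin of 0.7 kcal/mol, in at least four cases in five. Here: 27.7 kcal/mol less 1.8 kcal/mol leaves 25.9 kcal/mol, against 26.5 kcal/mol computed: 0.6 kcal/mol apart, inside the margin; the margin is the longer of that range's two sides from the median, so a reaction beyond the end nearer the median can still lie inside it.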